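`C/[N:8]=[N+:9](\C)[N-:4]C1CC1.C1C[CH:6]=[CH:2]O1`

Bonds to make: N8-C2 and N4-C6, two new bonds. Nothing drawn breaks outright. The whole reaction, with the labels I use in these notes, is `C/[N:8]=[N+:9](\C)[N-:4]C1CC1.C1C[CH:6]=[CH:2]O1>>C[N:8]1[N:9](C)[N:4](C2CC2)[C@@H:6]2CCO[C@H:2]12`.

As drawn, from left to right, this step is a 1,3-dipolar cycloaddition of an azimine to an alkene.

Start with the left-hand partner. In the azimine the chain runs N8, N9, N4. N8 carries a methyl group and is drawn double to N9. N9 carries the second methyl group and the formal plus charge. N4 carries the formal minus charge and the cyclopropyl group. The other partner is a five-membered ring of one oxygen and four carbons: C2 is bonded to that oxygen and is drawn double to C6, and the remaining two ring atoms are methylene carbons.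

The labels pair up the ends: N8 bonds to C2, the carbon on the oxygen, and N4 bonds to C6. In the drawn product, N8-N9 drops to a single bond and C2-C6 drops to a single bond. N8, N9, N4, C6 and C2 then make up a new five-membered ring, which shares C2 and C6 with the oxygen ring, so the product is two fused five-membered rings. Both methyl groups stay on their nitrogens, and the cyclopropyl group stays on N4.

Conventions for these notes: the level is B3LYP-D3(BJ)/def2-SVP in the gas phase and the energies are given in electronic energy, unless something else is named; a barrier is counted from the complex of the two partners. Also, the bond orders are of Wiberg's kind, in the IAO basis.

Now the path, from the reactant end. Atoms to watch: the pairs N8 and C2, N4 and C6. 4% into the stretch of the path in which the bonds change, the electronic energy at B3LYP-D3(BJ)/def2-SVP in the gas phase stands at 11.9 kcal/mol above the complex of the two partners; N8-C2 is 2.53 Å long (bond order 0.07), N4-C6 is 2.73 Å long (0.05).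

Where does the transition state lie? The transition state lies at 45% of the stretch of the path in which the bonds change.

How high is it? The climb comes out as a barrier of 22.3 kcal/mol in electronic energy above the complex of the two partners at B3LYP-D3(BJ)/def2-SVP in the gas phase. Beside it stands a barrier of 25.4 kcal/mol in electronic energy above the complex of the two partners at ωB97M-V/def2-TZVP//B3LYP-D3(BJ)/def2-SVP in the gas phase.

How far have the bond changes come at the transition state? Judged by how far the bond changes have come, the transition state is early. The transition state is exo. Along the path the bonds change in one stage.

Next, N8, C2, N4 and C6 once more. 49% into the stretch of the path in which the bonds change, the electronic energy at B3LYP-D3(BJ)/def2-SVP in the gas phase stands at 22.1 kcal/mol above the complex of the two partners; N8-C2 is 2.04 Å long (bond order 0.44), N4-C6 is 2.23 Å long (0.40).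

The point at 49% of that stretch is not the path's end: its energy stands 47.2 kcal/mol above the minimum at the product end of the path. The calculation gives a reaction energy of -25.1 kcal/mol in electronic energy between the minima at the two ends of the path at B3LYP-D3(BJ)/def2-SVP in the gas phase.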